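The forecaster saw the structures, the bonds that change and the setting of the calculation, and it saw none of the calculation's numbers. The step as drawn, with its labels, reads `c1cc2CCN(C([C@@H]([N:4](CCC[CH2:1][Br:8])Cc3n(Cc4ccc(cc4)C#N)cnc3)c2cc1)=O)Cc1cccc(Br)c1>>c1c2c(ccc1)CCN(Cc1cccc(Br)c1)C([C@H]2[N+:4]1(Cc2n(Cc3ccc(C#N)cc3)cnc2)[CH2:1]CCC1)=O.[Br-:8]`. The drawing shows a cyclisation in which an amine displaces bromide from its own chain. In the reactant, N4 carries a chain of four carbons, and C1, the terminal carbon of that chain, carries Br8. N4 also carries a methylene group leading to an imidazole ring, and a ring carbon beside a lactam carbonyl. N4-C1 forms and C1-Br8 breaks. The product holds a new five-membered ring with a positively charged nitrogen, and bromide stands apart as the anion.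

The forecaster reasoned that a neutral molecule turning into a separated ion pair in the gas phase should be costly. It reasoned that the bromide would need to be well clear before the new bond paid back that cost. The forecaster expected C1-Br8 to be stretched considerably at the saddle point. N4-C1 should be fairly short there, though longer than a finished bond. The forecaster thought that a good leaving group, an unhindered primary carbon and the tether would all lower the barrier. It also reasoned that the fairly basic nitrogen would help. The polarizable rings and the lactam carbonyl should stabilize the growing charges. It thought that hydrogens next to the growing cation could hold the departing bromide. Against this, the forecaster judged that the branched ring carbon and the imidazole-bearing methylene group on the nitrogen would add to the cost. It also thought that the five-membered closure could not reach a straight line of attack. The forecaster concluded with one figure for the barrier and one length for each changing bond.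

Both geometries and energies were computed with OrbMol v2, which is a neural network potential. For what comes next, the measure is gas-phase electronic energy, from the path's first minimum. The calculation gives the ring closure a 27.8 kcal/mol barrier. The blind forecast of 23.0 kcal/mol for the barrier came out 4.8 kcal/mol too low. For the step as a whole, the energies show a reaction energy of 3.0 kcal/mol, from the first minimum to the last, the products staying together as an ion pair. The path was traced from a single initial conformer.

Now the two bonds. Here bond orders are Wiberg values, by GFN2-xTB. The saddle point has an N4-C1 bond order of 0.39 at the saddle beside a C1-Br8 bond order of 0.49. Turning to the new bond, the product has N4-C1 of length 1.52 Å in the path's last minimum. The computed saddle point has N4-C1 at 1.96 Å at the saddle point. The forecast of 2.05 Å for N4-C1 ended up 0.09 Å too long. On the bromine side, the reactant has C1-Br8 measuring 1.95 Å in the path's first minimum. The saddle point shows C1-Br8 measuring 2.56 Å at the saddle point. The forecast of 2.60 Å for C1-Br8 ended up 0.04 Å too long. The potential mimics ωB97M-V in def2-TZVPD. The reaction energy is uphill only because nothing solvates the ions in the gas phase: in a polar solvent such a ring closure runs downhill, to the ammonium salt.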